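The forecaster's first thought goes to the drawing we now put on the board: `c1cc(ccc1Cl)-c1ccc(o1)C[N:8]([C@H]1CN(CC1)CC[C@H](CC(C)(C)C)C)CCC[CH2:5][Br:1]>>CC(C)(C[C@@H](CCN1C[C@H]([N+:8]2(Cc3oc(cc3)-c3ccc(Cl)cc3)[CH2:5]CCC2)CC1)C)C.[Br-:1]`. The drawing shows a ring closure in which an amine displaces bromide from its own chain. Let us read the drawing slowly before we ask anything of it. On the left, N8 carries a ring carbon, a methylene group that bears the furan, and a chain of four carbons ending in C5, which bears Br1. On the right, N8-C5 forms and C5-Br1 breaks. The products are a cation with a new ring of five members and the bromide ion.

The forecaster reasoned that the step would separate charge. It reasoned that nothing around the molecule would ease that separation, and it expected only the attraction within the forming ion pair to offer relief. The forecaster thought the primary carbon C5 would be open to attack. The forecaster judged that the four-carbon tether would suit ring closure. It expected the good leaving group and the polarizable amine to bring the barrier down, and it expected the missing surroundings to keep the barrier up. For the transition state the forecaster pictured a late structure. It expected the carbon-bromine bond to be strongly stretched, and it expected N8-C5 to be fairly advanced.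

Now we turn to the calculation. Geometries and energies are those of the neural network potential OrbMol v2. For the numbers that come now, the zero is the reactant-side minimum, in gas-phase free energy (Grimme's treatment of low modes, at 298 K and 1 atm), if nothing else is said.

How high is the climb for this ring closure? The computed step shows a barrier of 26.2 kcal/mol. The blind guess of 24.0 kcal/mol for the barrier was 2.2 kcal/mol too low. Beside it we write a reaction energy of 9.7 kcal/mol between the path's two minima, the products lying together as an ion pair. The path was traced from one initial conformer.

How far have the two bonds changed at the saddle point? We note that bond orders are of Wiberg's kind, from GFN2-xTB. The saddle point shows an N8-C5 bond order of 0.35 at the saddle and a C5-Br1 bond order of 0.52.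

Now the lengths, one bond at a time, beginning with the new bond. The optimised structure has an N8-C5 separation of 2.02 Å in the transition structure. The guess of 2.03 Å for N8-C5 lay 0.01 Å too long. The product shows N8-C5 measuring 1.54 Å at the product end.

Now the bond to bromine. The reactant has C5-Br1 of length 1.96 Å in the path's first minimum. The saddle point has a C5-Br1 distance of 2.54 Å in the transition state. The guess of 2.58 Å for C5-Br1 ended up 0.04 Å too long. The potential aims to copy ωB97M-V with def2-TZVPD. The uphill reaction energy belongs to the gas phase. A polar solvent stabilises the ammonium and bromide ions, and there such a ring closure runs downhill.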